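Question: in `[H]/[N:1]=[C:4](\N)[CH:9](N)[C:8]#N>>N#[C:8][NH:1]/[C:4](N)=[CH:9]\N`, which has come furthest at the transition state, the new bond from the imine nitrogen to the cyano carbon or the breaking bond from that cyano carbon to the carbon that bears the amino group?

Answer. The reactant `[H]/[N:1]=[C:4](\N)[CH:9](N)[C:8]#N` is drawn as an amidine whose central carbon is joined to a carbon bearing hydrogen, an amino group and a cyano group. The product `N#[C:8][NH:1]/[C:4](N)=[CH:9]\N` has the cyano group on nitrogen, next to a carbon-carbon double bond. N1-C8 forms and C9-C8 breaks, and the reacting atoms make a ring of four atoms.

Reactant end of the path, transition state, product end: in that order, the Wiberg orders (IAO basis, at B3LYP-D3(BJ)/def2-SVP) of the bonds that change: N1-C8 0.01, 0.91, 1.22; C9-C8 1.01, 0.52, 0.01; C9-C4 0.93, 1.12, 1.68; C4-N1 1.80, 1.33, 0.98. For the cyano carbon C8, bonded to C9 in the reactant and to N1 in the product, the calculation finds that of the bonds that form or break, N1-C8, which forms, has come furthest at the transition state, 74% of its change in bond order, and C9-C8, which breaks, least, 49%. In the mode that belongs to the single imaginary frequency of 566i cm-1 at the transition state, C9-C8 has the largest share of the stretching of the two forming and breaking bonds: 87%.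

The IAO charges on the labelled atoms, at B3LYP-D3(BJ)/def2-SVP, in e, again at the reactant end of the path, the transition state and the product end: C8 0.12, 0.14, 0.19; C9 -0.04, -0.17, -0.10; C4 0.26, 0.28, 0.12; N1 -0.51, -0.29, -0.32. C9 is the carbon that carries the amino group and the departing cyano group, and the largest shift toward negative charge among the labelled atoms on the way to the transition state is C9's: 0.13 e. N1 is the imine nitrogen of the amidine, which keeps its hydrogen in the product, and among the labelled atoms N1 has become more positive by 0.22 e on the way to the transition state, more than any other. Added up over the changing bonds that end at one atom, the Wiberg orders at the reactant end of the path, at the transition state and at the product end come to: C9 (C9-C8 and C9-C4): 1.94, 1.64, 1.69, at the transition state neither lowest nor highest by as much as 0.10; N1 (N1-C8 and C4-N1): 1.81, 2.24, 2.20, at the transition state neither lowest nor highest by as much as 0.10.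

For the passage of the cyano group from C9 to N1, the computed path has a barrier of 71.8 kcal/mol in electronic energy above the minimum at the reactant end of the path at ωB97M-V/def2-TZVP//B3LYP-D3(BJ)/def2-SVP in the gas phase.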